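Student: How do I follow this ring with the sulfur in it from the drawing through to what comes out at the other side?

Tutor: Begin with the groups around the sulfur, and read them off the reactant, `C[C:2]1=[CH:3][CH:1]=[C:10](c2c(F)c(F)c(F)c(F)c2F)[CH2:8][S:9](=O)(=O)[CH2:4]1`. S9 carries two oxygen atoms and sits between two methylene groups, C8 and C4. C8 is bonded to C10, and C10 bears the pentafluorophenyl ring. C4 is bonded to C2, and C2 bears the methyl group. C1 and C3 each carry one hydrogen and link C10 to C2. The ring has seven atoms. Its drawn double bonds are C10-C1 and C3-C2, with the single bond C1-C3 between them. So the two neighbours of S9 differ in what stands next to them: the carbon that leads to the fluorinated ring on one side, the carbon that leads to the methyl group on the other.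

Now the step as drawn: `C[C:2]1=[CH:3][CH:1]=[C:10](c2c(F)c(F)c(F)c(F)c2F)[CH2:8][S:9](=O)(=O)[CH2:4]1>>C[C:2](/[CH:3]=[CH:1]\[C:10](c1c(F)c(F)c(F)c(F)c1F)=[CH2:8])=[CH2:4].O=[S:9]=O`. As drawn, from left to right, this step is a cheletropic loss of sulfur dioxide from a 2,7-dihydrothiepine 1,1-dioxide to a hexa-1,3,5-triene whose middle double bond is cis along the chain.

Compare the two sides atom by atom. Two bonds break, C8-S9 and C4-S9, and S9 leaves with its two oxygen atoms. In the open chain on the right, C8-C10 rises to a double bond. C2-C4 rises to a double bond as well, and so does C1-C3. C10-C1 drops to a single bond, and C3-C2 drops to a single bond.

For all that comes next, unless something else is named, an energy here is an electronic energy at B3LYP-D3(BJ)/def2-SVP in the gas phase, and a barrier is counted from the minimum at the reactant end of the path. Also, bond orders are Wiberg bond orders in the IAO basis.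

Watch S9 and its two carbon neighbours. In the calculation, 2% into the stretch of the path in which the bonds change, the electronic energy at B3LYP-D3(BJ)/def2-SVP in the gas phase stands at 5.3 kcal/mol above the minimum at the reactant end of the path; C8-S9 is 1.97 Å long (bond order 0.65), C4-S9 is 1.83 Å long (0.72).

Do the two bonds to S9 change together or one after the other? Along the path C8-S9 changes before C4-S9. C8-S9 reaches half of its change at 34% of the stretch of the path in which the bonds change, and C4-S9 reaches half of its change at 51% of that stretch. Along the path the bonds change in one stage.

How do the two bonds to S9 compare at the transition state? At the transition state, C4-S9 is less advanced than C8-S9.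

And where does the transition state lie? The transition state comes at 49% of the stretch of the path in which the bonds change. Judged by how far the bond changes have come at the transition state, 59% on average (under 40% early, over 60% late), the transition state is central; the per cent of the stretch says where it lies on the way, which is another measure.

How high is that transition state? The calculation gives a 20.2 kcal/mol barrier in electronic energy above the minimum at the reactant end of the path at B3LYP-D3(BJ)/def2-SVP in the gas phase. Beside it stands a 36.1 kcal/mol barrier in electronic energy above the minimum at the reactant end of the path at ωB97M-V/def2-TZVP//B3LYP-D3(BJ)/def2-SVP in the gas phase.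

Return to S9 and its two carbon neighbours. On the computed path, 99% into the stretch of the path in which the bonds change, the electronic energy at B3LYP-D3(BJ)/def2-SVP in the gas phase stands at 13.7 kcal/mol above the minimum at the reactant end of the path; C8-S9 is 2.94 Å long (bond order 0.03), C4-S9 is 2.71 Å long (0.10).

At 99% of that stretch the path is not yet at its end: the energy there lies 2.6 kcal/mol above the minimum at the product end of the path. The whole step carries an 11.1 kcal/mol reaction energy in electronic energy between the minima at the two ends of the path at B3LYP-D3(BJ)/def2-SVP in the gas phase. B3LYP-D3(BJ)/def2-SVP puts this step's reaction energy too low: on the same geometries ωB97M-V/def2-TZVP gives +19.7 kcal/mol.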